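Two bonds have to be made in `C[C:2](=[CH2:3])[C:4](F)=[CH2:9].c1coc(C[CH:7]=[O:6])n1>>C[C:2]1=[C:4](F)[CH2:9][C@@H:7](Cc2ncco2)[O:6][CH2:3]1`: C9-C7 and C3-O6. In the same step, C2-C3 drops to a single bond, C9-C4 drops to a single bond, C7-O6 drops to a single bond, and C4-C2 rises to a double bond. As drawn, from left to right, this step is a hetero-Diels-Alder reaction of a diene with a heterodienophile. Fluorine stands on C4, the methyl group stands on C2, and C7 carries a methylene group linked to the oxazole ring. The product contains a six-membered ring made up of O6, C3, C2, C4, C9 and C7.

The saddle point and the minima on both sides were optimised at B3LYP-D3(BJ)/def2-SVP, and each other level enters as a single point on those geometries. At the saddle point the reacting atoms form a ring of six atoms, and the transition state is exo. How high is the barrier at the geometry's own level? What value does each other level assign to this saddle point, and how far does it stand from the reference value? The discussion stays with this one case and offers no ruling among the levels.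

The level is B3LYP-D3(BJ)/def2-SVP in the gas phase, the energies are given in electronic energy and a barrier is counted from the separated molecules, unless something else is named. The reference calculation finds a 15.6 kcal/mol barrier at B3LYP-D3(BJ)/def2-SVP in the gas phase, in electronic energy, above the separated molecules. Keeping the basis set and exchanging the density functional brings a 13.6 kcal/mol barrier at PBE0-D3(BJ)/def2-SVP//B3LYP-D3(BJ)/def2-SVP in the gas phase, in electronic energy, above the separated molecules. Exchanging both density functional and basis set yields a 22.3 kcal/mol barrier at ωB97M-V/def2-TZVP//B3LYP-D3(BJ)/def2-SVP in the gas phase, in electronic energy, above the separated molecules. With that second basis set retained, one further density functional provides a 23.1 kcal/mol barrier at ωB97X-D/def2-TZVP//B3LYP-D3(BJ)/def2-SVP in the gas phase, in electronic energy, above the separated molecules.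

How do the two sides of the reaction stand against each other at each level? The reference calculation assigns a -30.0 kcal/mol reaction energy at B3LYP-D3(BJ)/def2-SVP in the gas phase, in electronic energy, between the separate, relaxed molecules of the two sides. The single point with the shared basis set brings a -38.7 kcal/mol reaction energy at PBE0-D3(BJ)/def2-SVP//B3LYP-D3(BJ)/def2-SVP in the gas phase, in electronic energy, between the separate, relaxed molecules of the two sides. Next comes a -29.6 kcal/mol reaction energy at ωB97M-V/def2-TZVP//B3LYP-D3(BJ)/def2-SVP in the gas phase, in electronic energy, between the separate, relaxed molecules of the two sides. The final level supplies a -28.8 kcal/mol reaction energy at ωB97X-D/def2-TZVP//B3LYP-D3(BJ)/def2-SVP in the gas phase, in electronic energy, between the separate, relaxed molecules of the two sides.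

The barriers can now be set beside the reference value, level by level and in the same sequence. For the level that keeps the basis set, set against B3LYP-D3(BJ)/def2-SVP, PBE0-D3(BJ)/def2-SVP//B3LYP-D3(BJ)/def2-SVP lowers the barrier, counted from the separated molecules, by 2.0 kcal/mol; both barriers are in electronic energy in the gas phase. Where density functional and basis set are both exchanged, set against B3LYP-D3(BJ)/def2-SVP, ωB97M-V/def2-TZVP//B3LYP-D3(BJ)/def2-SVP raises the barrier, counted from the separated molecules, by 6.7 kcal/mol; both barriers are in electronic energy in the gas phase. For the final level, set against B3LYP-D3(BJ)/def2-SVP, ωB97X-D/def2-TZVP//B3LYP-D3(BJ)/def2-SVP raises the barrier, counted from the separated molecules, by 7.5 kcal/mol; both barriers are in electronic energy in the gas phase.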